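`Clc1ccc([N:9]=[N+:1]=[N-:6])cc1.CC(C)[C:4]#[C:3]C`

The bonds I have to make are N9-C3 and N6-C4, in this step: `Clc1ccc([N:9]=[N+:1]=[N-:6])cc1.CC(C)[C:4]#[C:3]C>>CC(C)[c:4]1[n:6][n:1][n:9](-c2ccc(Cl)cc2)[c:3]1C`. N9 is the azide nitrogen that carries the chlorophenyl ring, and N6 is the terminal nitrogen of the azide chain. C3 is the alkyne carbon with the methyl group, and C4 is the one with the isopropyl group. Nothing on the drawing has to break outright: N9, N1 and N6 stay linked, C3 stays on C4, and a ring of five atoms closes. The step drawn here, read from left to right, is a 1,3-dipolar cycloaddition of an azide to an alkyne.

Before I plan anything around this step, I want its barrier. How high is it? One saddle point can be quoted as several numbers, all correct, so which kinds of energy does the calculation offer, and how far apart do they sit? Which way does each correction push?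

Unless the sentence names something else, read every energy as electronic energy at ωB97M-V/def2-TZVP on geometries from B3LYP-D3(BJ)/def2-SVP in the gas phase and every barrier as measured from the separated molecules. On that footing the saddle point stands at a barrier of 20.1 kcal/mol above the separated molecules, in electronic energy at ωB97M-V/def2-TZVP//B3LYP-D3(BJ)/def2-SVP in the gas phase. Zero-point energy is the first thing to bring in, and with it the step shows a barrier of 20.9 kcal/mol above the separated molecules, in electronic energy with zero-point energy at ωB97M-V/def2-TZVP//B3LYP-D3(BJ)/def2-SVP in the gas phase. Going from electronic energy to electronic energy with zero-point energy at B3LYP-D3(BJ)/def2-SVP in the gas phase moves the barrier, counted from the separated molecules, by 0.8 kcal/mol: the two values count as about the same. Enthalpy comes next, and the calculation reports a barrier of 20.5 kcal/mol above the separated molecules, in enthalpy at ωB97M-V/def2-TZVP//B3LYP-D3(BJ)/def2-SVP in the gas phase. Going from electronic energy to enthalpy at B3LYP-D3(BJ)/def2-SVP in the gas phase moves the barrier, counted from the separated molecules, by 0.4 kcal/mol: the two values count as about the same.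

Free energy is the next kind on my list, and here the step carries a barrier of 34.0 kcal/mol above the separated molecules, in free energy (harmonic, 1 atm) at ωB97M-V/def2-TZVP//B3LYP-D3(BJ)/def2-SVP in the gas phase. Going from electronic energy to free energy (harmonic, 1 atm) at B3LYP-D3(BJ)/def2-SVP in the gas phase raises the barrier, counted from the separated molecules, by 13.9 kcal/mol. The treatment of low modes after Grimme gives each vibration an entropy between that of a harmonic oscillator and that of a free rotor, closer to the rotor the softer the vibration, while zero-point energy and enthalpy stay harmonic. With that treatment the step comes out at a barrier of 35.0 kcal/mol above the separated molecules, in free energy (low modes after Grimme, 1 atm) at ωB97M-V/def2-TZVP//B3LYP-D3(BJ)/def2-SVP in the gas phase. Going from electronic energy to free energy (low modes after Grimme, 1 atm) at B3LYP-D3(BJ)/def2-SVP in the gas phase raises the barrier, counted from the separated molecules, by 14.9 kcal/mol.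

The last choice is the standard state. Changing it gives the harmonic route a barrier of 32.2 kcal/mol above the separated molecules, in free energy (harmonic, 1 M) at ωB97M-V/def2-TZVP//B3LYP-D3(BJ)/def2-SVP in the gas phase. Going from electronic energy to free energy (harmonic, 1 M) at B3LYP-D3(BJ)/def2-SVP in the gas phase raises the barrier, counted from the separated molecules, by 12.1 kcal/mol. On the Grimme route the same change gives a barrier of 33.1 kcal/mol above the separated molecules, in free energy (low modes after Grimme, 1 M) at ωB97M-V/def2-TZVP//B3LYP-D3(BJ)/def2-SVP in the gas phase. Going from electronic energy to free energy (low modes after Grimme, 1 M) at B3LYP-D3(BJ)/def2-SVP in the gas phase raises the barrier, counted from the separated molecules, by 13.0 kcal/mol.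

That leaves the place where the step leads. The path ends with a -63.6 kcal/mol reaction energy between the minima at the two ends of the path, in electronic energy at ωB97M-V/def2-TZVP//B3LYP-D3(BJ)/def2-SVP in the gas phase. The geometry method gives a -60.7 kcal/mol reaction energy between the minima at the two ends of the path, in electronic energy at B3LYP-D3(BJ)/def2-SVP in the gas phase.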